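The question is which bonds change when difluorocarbene meets this diaryl alkyne, and how high the barrier of that step stands.

Read from the reaction as drawn, `[F:4][C:2][F:9].Clc1ccccc1[C:1]#[C:8]c1ccccc1>>Clc1ccccc1[C:1]1=[C:8](c2ccccc2)[C@@:2]1([F:4])[F:9]`, C2 carries the two fluorines F4 and F9 and no other group, C1 carries the ortho-chlorophenyl group, and C8 carries the plain phenyl group. C1 and C8 are joined to each other by a triple bond, and this is the one multiple bond of the alkyne outside its two benzene rings. C2 has two bonds and no formal charge on the left of the arrow, and four bonds on the right. The triple bond is the one site in the alkyne with bonds to spare, so the two new bonds at C2 go to C1 and C8. C2-C1 forms, C2-C8 forms, and C1-C8 drops to a double bond, all in the same step.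

The product is a three-membered ring, a cyclopropene, with its double bond between the two aryl-bearing corners and both fluorines on the third corner. Each aryl group stays on the carbon that bore it in the alkyne, and the chlorine stays ortho on its benzene ring. Nothing leaves and no hydrogen moves: every atom of the two reactants is found in the product, and the reaction is a plain addition of one molecule to the other. The two ends of the triple bond differ: the ring next to C1 bears the chlorine and the ring next to C8 bears none. C2-C1 and C2-C8 are two distinct bonds, each with its own aryl neighbour. Next comes the height of the barrier.

Energies are electronic, at B3LYP-D3(BJ)/def2-SVP; the barrier is counted from the complex of the two partners; each number in a solvent rests on single points at the gas-phase geometries and is set against the gas phase; 0.5 kcal/mol or less counts as about the same.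

The step in question is the one that links C2 to C1 and C8. For this step the calculation gives a barrier of 5.6 kcal/mol in the gas phase.

In acetonitrile the conductor-like model raises the barrier by 0.3 kcal/mol and SMD leaves it unchanged to the tenth of a kcal/mol: both count as about the same as in the gas phase.

In toluene the conductor-like model raises the barrier by 0.2 kcal/mol and SMD lowers it by 0.3 kcal/mol: both count as about the same as in the gas phase.

In the conductor-like model the barrier comes out about the same in acetonitrile and in toluene: 0.1 kcal/mol apart.

By charge is meant the IAO charge.

The labelled atoms are the carbene carbon C2 with its fluorines F4 and F9 and the alkyne carbons C1 and C8, and at them C2-C1 and C2-C8 form while C1-C8 drops to a double bond.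

The labelled atoms bear about as much charge, whatever its sign, at the transition state as at the reactant end of the path.

Of every 100 steps computed alike whose labelled atoms bear about as much charge, signs aside, at the transition state, acetonitrile in the conductor-like model lowers the barrier in 46, leaves it about the same in 36 and raises it in 18: this step is one of the 36 with about the same barrier; in SMD acetonitrile leaves this step's barrier about the same.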